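On seeing the two structures, the forecaster pictured a concerted group transfer in which an unactivated alkane would hand a hydrogen to an imine nitrogen. Partner A is `C[CH3:6]`, which bears C6 and H6, and partner B is `[H]/[N:3]=[CH:2]/[CH:1]=[CH:8]/O`, which bears C1, C2, N3 and C8. As drawn, partner B runs through N3, C2, C1 and C8, with double bonds at N3-C2 and C8-C1 and a hydroxyl group on C8. In this step C8-C6 forms, N3-H6 forms and C6-H6 breaks. N3-C2 drops to a single bond, C8-C1 drops to a single bond and C1-C2 rises to a double bond. The reacting atoms make a ring of six atoms at the transition state: H6, C6, C8, C1, C2 and N3.

The forecaster reasoned that the hydrogen came from a plain alkyl position with no allylic or heteroatom activation. It thought that a strong, nonpolar bond would have to be stretched in the cyclic transition state, and it expected a barrier above those of ordinary ene or cycloaddition steps. The forecaster judged the trade of bonds to be roughly balanced. From that balance a central transition state should arise, with H6 roughly midway between C6 and N3. There C6-H6 should be stretched beyond its normal length, and N3-H6 should still be longer than a normal bond of its kind.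

For the climb itself, unless something else is named, an energy here is an electronic energy at ωB97M-V/def2-TZVP on geometries from B3LYP-D3(BJ)/def2-SVP in the gas phase, and a barrier is counted from the complex of the two partners. Between the frontier orbitals of the pair, the gap from the HOMO of partner B to the LUMO of partner A at B3LYP-D3(BJ)/def2-SVP, 7.9 eV, is smaller than the gap from the HOMO of partner A to the LUMO of partner B at B3LYP-D3(BJ)/def2-SVP, 8.4 eV. Split by partner, the 45.5 kcal/mol of electronic energy to distort partner A, the 18.7 kcal/mol of electronic energy to distort partner B and the electronic interaction energy of -23.9 kcal/mol between them add up to the barrier of 40.3 kcal/mol in electronic energy above the separated molecules at B3LYP-D3(BJ)/def2-SVP in the gas phase. For the step as it starts from the complex of the two partners, the calculation gives a 46.9 kcal/mol barrier in electronic energy above the complex of the two partners at ωB97M-V/def2-TZVP//B3LYP-D3(BJ)/def2-SVP in the gas phase. The blind forecast of 58.0 kcal/mol for the barrier in electronic energy above the complex of the two partners at ωB97M-V/def2-TZVP//B3LYP-D3(BJ)/def2-SVP in the gas phase was 11.1 kcal/mol too high.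

At the carbon end of the transfer, the path opens with C6-H6 measuring 1.10 Å at the reactant end of the path, and the saddle point has C6-H6 measuring 1.55 Å at the transition state. The forecast of 1.40 Å for C6-H6 was 0.15 Å too short. At the nitrogen end, the path closes with N3-H6 measuring 1.01 Å at the product end of the path, and the saddle point has N3-H6 measuring 1.18 Å at the transition state. For this new bond to nitrogen, the forecast of 1.30 Å for N3-H6 was 0.12 Å too long. The new carbon-carbon bond shows C8-C6 measuring 2.43 Å and, at the close of the path, C8-C6 measuring 1.54 Å at the product end of the path.

The saddle point has a single imaginary frequency of 1030i cm-1. Within that mode, of the stretching of the three forming and breaking bonds in the imaginary mode, C6-H6 makes up 57%. Likewise, of the stretching of the three forming and breaking bonds in the imaginary mode, N3-H6 makes up 42%. The remaining share is this: of the stretching of the three forming and breaking bonds in the imaginary mode, C8-C6 makes up 1%.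

For what comes next, by bond order is meant the Wiberg bond order in the IAO basis, by charge the IAO charge, at B3LYP-D3(BJ)/def2-SVP. The optimised structure has a C8-C6 bond order of 0.31 at the transition state, an N3-H6 bond order of 0.59 and a C6-H6 bond order of 0.32. Along the chain of partner B, the same structure has an N3-C2 bond order of 1.42, a C1-C2 bond order of 1.42 and a C8-C1 bond order of 1.38. For the migrating hydrogen, the path begins with H6 with a charge of 0.14 e at the reactant end of the path and reaches H6 with a charge of 0.22 e at the transition state. Between the partners, partner B has given up 0.04 e of charge at the transition state, and partner A has taken up 0.04 e of charge at the transition state.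

How far have the bonds come? C8-C6 has made 31% of its change in bond order at the transition state, and N3-H6 has made 63% of its change in bond order. C6-H6 has made 67% of its change in bond order. On average the three forming and breaking bonds stand at 54% of their change in bond order. As to the overall look of the saddle point, the blind forecast that the transition state would be central holds: this is a central transition state.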